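On seeing `O=C[C:3]([CH:9]=[CH2:2])=[CH2:5].Fc1ccc(C[CH:4]=[O:8])cc1>>O=C[C:3]1=[CH:9][CH2:2][C@@H:4](Cc2ccc(F)cc2)[O:8][CH2:5]1`, the first thought goes to the ring on the right, which has six atoms: C3, C9, C2, C4, O8 and C5. The step drawn here, read from left to right, is a hetero-Diels-Alder reaction of a diene with a heterodienophile. Partner A is `[CH2:2]=[CH:9][C:3](=[CH2:5])C=O`, which bears C2, C3, C5 and C9, and partner B is `[O:8]=[CH:4]Cc1ccc(F)cc1`, which bears C4 and O8. Two bonds form, C2-C4 and C5-O8. C4-O8 drops to a single bond, as do C2-C9 and C3-C5, and C9-C3 rises to a double bond. A formyl group stands on C3.

What height of climb could anyone name from these structures alone? The forecaster reasoned that the formyl group on C3 should make the diene a poor partner for a carbonyl group. The forecaster judged that neither partner was activated for this pairing, and that no catalyst would help them. It reasoned that bringing two molecules together would add a large entropic penalty to the electronic barrier. The forecaster concluded with one figure for the free-energy barrier from the separated molecules.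

What about the two new bonds? The forecaster reasoned that C4 would be the electrophilic end of the carbonyl group, so C2-C4 should be the more advanced bond. The forecaster expected C5-O8 to stay clearly longer, since the oxygen lone pair would be harder and less polarizable. The forecaster concluded that the saddle should lie in the central region between reactants and product, since the overall balance would push it strongly to neither side.

The first thing to establish is what kind of point the calculation has located. The optimised structure has a single imaginary frequency of 524i cm-1. How long is the carbon-carbon contact there? The calculation places C2-C4 at 2.11 Å at the transition state, and the forecast of 2.10 Å for C2-C4 is 0.01 Å shorter than the calculated value and counts as a hit. And the carbon-oxygen contact? The same structure has C5-O8 at 1.96 Å, and the forecast of 2.45 Å for C5-O8 is 0.49 Å longer than the calculated value. For scale, the finished ring has C2-C4 at 1.53 Å at the product end of the path and C5-O8 at 1.41 Å.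

Lengths alone leave open how much bonding exists at the saddle point, so bond orders are needed. Bond orders are Wiberg bond orders in the IAO basis and charges are IAO charges, at B3LYP-D3(BJ)/def2-SVP. The new bonds carry a C2-C4 bond order of 0.42 at the transition state and a C5-O8 bond order of 0.39. The drawn double bonds that give way carry a C2-C9 bond order of 1.48, a C3-C5 bond order of 1.39 and a C4-O8 bond order of 1.44. How far has each new bond come? C2-C4 has made 43% of its change in bond order, and C5-O8 has made 40% of its change in bond order. The two forming bonds have made 41% of their change in bond order on average, and the blind forecast that the transition state would be central holds: the saddle point is central.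

Does the path hold any intermediate stop? The path runs in one stage, and along the path C2-C4 and C5-O8 change together.

Which way does charge travel on the way up? Partner A has given up 0.14 e of charge at the transition state, and partner B has taken up 0.14 e of charge at the transition state. The frontier orbitals point the other way: the gap from the HOMO of partner A to the LUMO of partner B at B3LYP-D3(BJ)/def2-SVP, 6.1 eV, is larger than the gap from the HOMO of partner B to the LUMO of partner A at B3LYP-D3(BJ)/def2-SVP, 4.6 eV.

That leaves the energies, and the question of what this geometry costs. Here the level is B3LYP-D3(BJ)/def2-TZVP//B3LYP-D3(BJ)/def2-SVP in the gas phase, energies are told in free energy (low modes after Grimme, 1 atm) and a barrier is measured from the separated molecules, save where something else is named. The transition state computed for this step is the exo one. The two ends of the step differ by a reaction energy of -5.6 kcal/mol between the separate, relaxed molecules of the two sides, in free energy (low modes after Grimme, 1 atm) at B3LYP-D3(BJ)/def2-TZVP//B3LYP-D3(BJ)/def2-SVP in the gas phase. The climb can be split into its parts: the 22.9 kcal/mol of electronic energy to distort partner A, the 13.1 kcal/mol of electronic energy to distort partner B and the electronic interaction energy of -21.1 kcal/mol between them add up to the barrier of 14.9 kcal/mol in electronic energy above the separated molecules at B3LYP-D3(BJ)/def2-SVP in the gas phase. The step itself has to pass a barrier that comes to 35.8 kcal/mol above the separated molecules, in free energy (low modes after Grimme, 1 atm) at B3LYP-D3(BJ)/def2-TZVP//B3LYP-D3(BJ)/def2-SVP in the gas phase. The blind forecast of 30.0 kcal/mol for the barrier in free energy (low modes after Grimme, 1 atm) above the separated molecules at B3LYP-D3(BJ)/def2-TZVP//B3LYP-D3(BJ)/def2-SVP in the gas phase lies 5.8 kcal/mol under the calculated value.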